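In `CC(=O)[N-:5][N+:1](C)=[CH2:2]`, N5 carries an acetyl group and a formal negative charge, N1 carries a methyl group and a formal positive charge, and C2 is a methylene end double-bonded to N1. In `Clc1cccc([C:6]#[CH:4])c1`, C6 bears the chlorinated aryl ring and C4 bears one hydrogen, at the two ends of a triple bond. Joined, these two molecules give `CC(=O)[N:5]1[N:1](C)[CH2:2][CH:4]=[C:6]1c1cccc(Cl)c1`, which holds a five-membered ring. The step drawn here, read from left to right, is a 1,3-dipolar cycloaddition of an azomethine imine to an alkyne. Two bonds form, C2-C4 and N5-C6. C2-N1 drops to a single bond, and C4-C6 is drawn as a double bond in the product.

The forecaster reasoned that alkynes should be poor partners because bending toward the transition geometry should cost energy. It reasoned that the chloro substituent should make this alkyne a somewhat better partner. The forecaster expected the acetyl group to stabilize the reactant and slightly raise the barrier. For the overall change, the forecaster reasoned that trading an alkyne pi bond and the delocalized dipole for two new sigma bonds should release a great deal of energy. Acetyl stabilization of the starting dipole and lost aryl conjugation should pull this back somewhat, it reasoned, though it was mistaken to count that conjugation as lost, since the aryl ring stays conjugated with C4-C6 in the product. The forecaster thought the ring double bond conjugated with the aryl ring would help.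

What follows is electronic energy at ωB97M-V/def2-TZVP on geometries from B3LYP-D3(BJ)/def2-SVP in the gas phase, with each barrier counted from the separated molecules, wherever nothing else is named. The calculation finds an 11.9 kcal/mol barrier above the separated molecules, in electronic energy at ωB97M-V/def2-TZVP//B3LYP-D3(BJ)/def2-SVP in the gas phase. The blind forecast of 18.0 kcal/mol for the barrier in electronic energy above the separated molecules at ωB97M-V/def2-TZVP//B3LYP-D3(BJ)/def2-SVP in the gas phase proved 6.1 kcal/mol too high. Zero-point energy enters next, giving a 12.4 kcal/mol barrier above the separated molecules, in electronic energy with zero-point energy at ωB97M-V/def2-TZVP//B3LYP-D3(BJ)/def2-SVP in the gas phase. The thermal step to enthalpy gives a 12.3 kcal/mol barrier above the separated molecules, in enthalpy at ωB97M-V/def2-TZVP//B3LYP-D3(BJ)/def2-SVP in the gas phase.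

The quantity that enters the rate constant is the cost of reaching the saddle point at a fixed temperature and pressure, with the thermal motion of the molecules counted. The free-energy profile has a 24.5 kcal/mol barrier above the separated molecules, in free energy (harmonic, 1 atm) at ωB97M-V/def2-TZVP//B3LYP-D3(BJ)/def2-SVP in the gas phase. Going from electronic energy to free energy (harmonic, 1 atm) at B3LYP-D3(BJ)/def2-SVP in the gas phase raises the barrier, counted from the separated molecules, by 12.6 kcal/mol. A separate treatment of the low modes gives a 26.0 kcal/mol barrier above the separated molecules, in free energy (low modes after Grimme, 1 atm) at ωB97M-V/def2-TZVP//B3LYP-D3(BJ)/def2-SVP in the gas phase. The choice of standard state comes next, with a 22.6 kcal/mol barrier above the separated molecules, in free energy (harmonic, 1 M) at ωB97M-V/def2-TZVP//B3LYP-D3(BJ)/def2-SVP in the gas phase. The low-mode treatment in that standard state gives a 24.1 kcal/mol barrier above the separated molecules, in free energy (low modes after Grimme, 1 M) at ωB97M-V/def2-TZVP//B3LYP-D3(BJ)/def2-SVP in the gas phase.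

The step has a reaction energy that comes to -56.1 kcal/mol between the minima at the two ends of the path, in electronic energy at ωB97M-V/def2-TZVP//B3LYP-D3(BJ)/def2-SVP in the gas phase. The same path also shows a reaction energy that comes to -54.4 kcal/mol between the minima at the two ends of the path, in electronic energy at B3LYP-D3(BJ)/def2-SVP in the gas phase. The two sides show a reaction energy that comes to -62.3 kcal/mol between the separate, relaxed molecules of the two sides, in electronic energy at ωB97M-V/def2-TZVP//B3LYP-D3(BJ)/def2-SVP in the gas phase. The blind forecast of -50.0 kcal/mol for the reaction energy in electronic energy between the separate, relaxed molecules of the two sides at ωB97M-V/def2-TZVP//B3LYP-D3(BJ)/def2-SVP in the gas phase proved 12.3 kcal/mol too high.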